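What could the forecaster see? It saw the structures of one step, `c1cccc(c1[C@H]1CC[C@]([N:5]1CCC[CH2:4][Br:8])(C(=O)O)[C@@H](O)[C@H](C(=O)O)N)C>>c1ccc([C@@H]2[N+:5]3([C@](CC2)([C@@H](O)[C@@H](N)C(O)=O)C(O)=O)CCC[CH2:4]3)c(c1)C.[Br-:8]`. It also saw which bonds change: N5-C4 forms and C4-Br8 breaks. It saw the level, the medium and what was asked, and none of the calculation's numbers.

The change drawn is a ring closure in which an amine drives out bromide from its own chain.

The product has a new five-membered ring. It carries a positive charge on nitrogen, beside a bromide ion, while the reactant is neutral.

How high should the barrier be? The forecaster reasoned that charges developing in the gas phase would stay unsupported, and that the barrier would pay for this. It expected the tether to bend nitrogen, carbon and bromine away from a straight line at some cost. The forecaster expected a further cost from the substituted carbons on both sides of N5. It judged bromide a good leaving group. It thought that the acid and hydroxyl hydrogens could reach toward the departing bromide, and that the nearby positive nitrogen would attract it. Those contacts should ease the barrier. The forecaster judged that these effects should balance in a single figure.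

Where should the two bonds stand at the transition state? The forecaster pictured a fairly late transition state, with much of the carbon-bromine stretch behind it. It expected the ring constraint and the substitution at N5 to hold the nitrogen back from C4. It guessed one length for each bond.

Now the calculation. The origin of both energies and geometries is OrbMol v2, which is a neural network potential. Gas-phase electronic energy is meant, counted from the starting minimum.

What is the barrier? This step has a barrier of 27.4 kcal/mol. The blind forecast of 22.0 kcal/mol for the barrier ended up 5.4 kcal/mol too low. The barrier comes from one starting conformer.

And the products against the reactant? The calculation reports a reaction energy that comes to -5.3 kcal/mol between the two end minima, where the products remain together as an ion pair.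

How far have the two bonds changed at the transition state? Bond orders are Wiberg's, from GFN2-xTB. The optimised structure carries an N5-C4 bond order of 0.41 at the transition state and a C4-Br8 bond order of 0.47.

What of the new bond's length? The calculation sets an N5-C4 distance of 1.51 Å at the path's product end beside an N5-C4 length of 1.96 Å in the transition state. The guess of 2.03 Å for N5-C4 lay 0.07 Å too long.

That leaves the bond to bromine. The computed structures show C4-Br8 at 1.95 Å at the path's reactant end next to a C4-Br8 distance of 2.57 Å in the transition state. The forecast of 2.55 Å for C4-Br8 came out 0.02 Å too short. The potential aims to copy ωB97M-V/def2-TZVPD.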